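`Fc1ccc([C:3]#[N+:8][CH2-:6])cc1.Fc1ccc([C:9]#[CH:1])cc1`

Look at the groups on the reacting atoms: you find a para-fluorophenyl group on C3 of `Fc1ccc([C:3]#[N+:8][CH2-:6])cc1`, and another on C9 of `Fc1ccc([C:9]#[CH:1])cc1`. The right-hand side of the step is one molecule, `Fc1ccc([C:3]2=[N:8][CH2:6][C:9](c3ccc(F)cc3)=[CH:1]2)cc1`.

The step drawn here, read from left to right, is a 1,3-dipolar cycloaddition of a nitrile ylide to an alkyne.

What does each molecule hold? In the ylide, C3 carries a triple bond to N8, N8 carries a formal positive charge, and C6, a methylene end with two hydrogens, carries a formal negative charge. In the alkyne, C9 and C1 share a triple bond, and C1, the terminal carbon, bears one hydrogen. And the product? It is a five-membered ring of four carbons and one nitrogen, and it has no formal charges.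

Which bonds are new on the product side? There are two: C3-C1 forms, and C6-C9 forms. Which atoms have paired up, then? The aryl-bearing C3 is joined to the hydrogen-bearing C1, and the methylene carbon C6 is joined to the aryl-bearing C9. You can see that C1 stands in the ring between the two carbons that carry the aryl groups.

What is gone? No connection between two atoms disappears from the drawing. C1-C9 is a triple bond on the left and a double bond on the right. The carbon-nitrogen triple bond of the ylide is a double bond in the ring, and C6 is the one ring carbon with no double bond.

Both reaction energies are differences between the separate, relaxed molecules of the two sides, product side less reactant side; geometries, harmonic frequencies and energies are all computed at B3LYP-D3(BJ)/def2-SVP in the gas phase; throughout this class two molecules become one. In electronic energy the reaction energy is -94.3 kcal/mol, with zero-point energy -88.8 kcal/mol: this step's correction comes to +5.5 kcal/mol. Zero-point energy is what vibrations hold even at absolute zero; one molecule made from two has more vibrations than the two had together. For the 22,029 computed steps of whatever class in which two molecules become one, the largest with 28 non-hydrogen atoms, +4.5 kcal/mol is the median correction, and from +3.4 kcal/mol to +5.6 kcal/mol lie four in five; a step of an unknown class can go by this: add 4.5 kcal/mol to its electronic reaction energy, give or take 1.1 kcal/mol. That count is mostly of cycloadditions, though, and a whole class of any kind can lie outside its margin. Among 296 counted steps of this class the median correction is +5.7 kcal/mol; +5.4 kcal/mol to +6.4 kcal/mol holds four in five; this step's own correction lies inside that range. For a further step of the class: add 5.7 kcal/mol to its electronic reaction energy to obtain the one with zero-point energy; margin 0.7 kcal/mol (how far that range reaches from its median); such a margin covers the correction alone and says nothing of how accurate either reaction energy is. For this step the count of molecules alone leads to -89.8 kcal/mol, the calculation to -88.8 kcal/mol: a gap of 1.0 kcal/mol, inside the count's margin of 1.1 kcal/mol. The class's rule yields -94.3 kcal/mol plus 5.7 kcal/mol, that is -88.6 kcal/mol, and leaves 0.2 kcal/mol to the computed -88.8 kcal/mol: inside the class's margin of 0.7 kcal/mol; here the class's rule comes nearer.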